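Student: How do I judge, from the drawings alone, how high the barrier is when a formyl group hops from one carbon to another, and where the transition state sits?

Tutor: Let me begin with the problem. Take the reaction `C/[C:7](N)=[C:3](/O)[CH2:1][CH:8]=O>>C[C:7](N)([CH:8]=O)[C:3](O)=[CH2:1]`, which gives one molecule from one molecule. For the convention: energies are given in electronic energy at B3LYP-D3/TZVP in the gas phase, unless something else is named, and a barrier is counted from the reactant as the data set optimised it on its own. The energies are the RGD1 data set's own, at B3LYP-D3/TZVP; the set assigned the saddle point to this reaction with a trained classifier and reports no path followed from it at a DFT level; bond orders and charges are ours, at B3LYP-D3(BJ)/def2-SVP on the data set's geometries. Wanted are the barrier and the position of the transition state between the two sides.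

Now the solution, beginning with the drawings. In the reactant `C/[C:7](N)=[C:3](/O)[CH2:1][CH:8]=O` the formyl carbon C8 is bonded to the methylene carbon C1. C1 is bonded to C3, which bears the hydroxyl group. C3 is doubly bonded to C7, which bears the amino group and a methyl group. In the product `[CH2:1]=[C:3](O)[C:7](C)(N)[CH:8]=O` the formyl carbon is bonded to C7. So C7-C8 forms and C1-C8 breaks. C1-C3 rises to a double bond, and C3-C7 drops to a single bond. The reacting atoms C1, C3, C7 and C8 make a ring of four atoms at the saddle point, with C8 held between C1 and C7.

How high should such a barrier be? The forecaster reasoned that a shift of this kind over three carbons carries an electronic penalty. It reasoned that the amino and hydroxyl groups would feed electrons into the carbon frame, and that the formyl carbon would act as an electrophile. The forecaster pictured a polarised saddle point, which it thought would bring the cost down.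

The calculation gives a 56.0 kcal/mol barrier in electronic energy at B3LYP-D3/TZVP in the gas phase (above the reactant as the data set optimised it on its own). On the height: the blind forecast of 36.0 kcal/mol for the barrier in electronic energy at B3LYP-D3/TZVP in the gas phase (above the reactant as the data set optimised it on its own) came out 20.0 kcal/mol too low.

Next, the two sides against each other. The calculation gives a reaction energy of 7.0 kcal/mol in electronic energy at B3LYP-D3/TZVP in the gas phase (between the molecules of the two sides, each as the data set optimised it on its own). For the back reaction it gives a reverse barrier of 49.0 kcal/mol in electronic energy at B3LYP-D3/TZVP in the gas phase (above the product as the data set optimised it on its own).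

Then the partial bonds that hold the migrating group. The forecaster expected both to be long and close to each other in length. It reasoned that the forming bond would be the longer one because it lands on the more substituted carbon with the amino group.

The saddle point of the calculation shows lengths of 1.98 Å for C7-C8 and 2.00 Å for C1-C8 at the transition state. On the forming bond: the forecast of 2.25 Å for C7-C8 came out 0.27 Å too long. On the breaking bond: the forecast of 2.15 Å for C1-C8 came out 0.15 Å too long, which counts as a hit.

How far has each bond changed at the saddle point? A word on the measure: the bond orders are of Wiberg's kind, in the IAO basis and the charges are IAO charges, at B3LYP-D3(BJ)/def2-SVP on the data set's geometries. On the forming and the breaking bond: C7-C8 has made 46% of its change in bond order at the transition state, and C1-C8 has made 52% of its change in bond order. The carbon frame shows C1-C3 with a bond order of 1.22 and C3-C7 with a bond order of 1.17. For the question of polarisation, the calculation gives a charge of 0.22 e on C8 and a charge of -0.44 e on C1. On the average: the two forming and breaking bonds have made 49% of their change in bond order on average. On the position that the problem asks for: this is a central transition state.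

The answer: a barrier of 56.0 kcal/mol in electronic energy at B3LYP-D3/TZVP in the gas phase (above the reactant as the data set optimised it on its own); a central transition state.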